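What sits on the reacting atoms? In the alkene `C[C:8](Br)=[CH2:2]`, C8 carries a bromine atom and a methyl group and stands double-bonded to the methylene end C2. In the peracid `Fc1cc(F)cc([C:7](=[O:1])[O:10][OH:9])c1`, C7 carries a benzene ring with two fluorine atoms, each meta to the ring carbon bonded to C7. C7 is also double-bonded to O1 and single-bonded to O10; O10 is bonded to O9, and O9 bears H9.

Drawn with its labels, the whole step is `C[C:8](Br)=[CH2:2].Fc1cc(F)cc([C:7](=[O:1])[O:10][OH:9])c1>>C[C@:8]1(Br)[CH2:2][O:9]1.Fc1cc(F)cc([C:7]([OH:1])=[O:10])c1`. As drawn, from left to right, this step is an epoxidation of an alkene by a peracid (the Prilezhaev reaction).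

What stands on the product side? The first product, `C[C@:8]1(Br)[CH2:2][O:9]1`, holds a three-membered ring, an epoxide. Its ring atoms are C2, C8 and O9. C8 now has four different partners and is drawn with one configuration. The second product, `[O:10]=[C:7]([OH:1])c1cc(F)cc(F)c1`, is a carboxylic acid, and C7 is its acid carbon.

Which bonds are new? C2-O9 and C8-O9 close the ring, and H9-O1 forms at the acid group. O9 passes from O10 to the two alkene carbons, and H9 passes from O9 to O1.

Which bonds are gone? O9-O10 breaks and O9-H9 breaks.

What becomes of the double bonds? C2-C8 drops to a single bond. At the acid carbon, O10-C7 rises to a double bond and C7-O1 drops to a single bond. O1 now bears the former H9, and O10 bears no hydrogen.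

One set of geometries, optimised at B3LYP-D3(BJ)/def2-SVP, serves both levels; the energies are electronic, in the gas phase; by reaction energy is meant the difference between the separate, relaxed molecules of the two sides.

This step's reaction energy reads -49.8 kcal/mol at B3LYP-D3(BJ)/def2-SVP and -47.1 kcal/mol at B3LYP-D3(BJ)/def2-TZVP: a shift of +2.7 kcal/mol.

Over 503 counted steps of this class, the median shift is +2.8 kcal/mol, with eight of ten between +2.3 kcal/mol and +3.4 kcal/mol; this step, one of those counted, lies inside that span.

Given a further step of the class, the reaction energy at B3LYP-D3(BJ)/def2-TZVP is estimated as the one at B3LYP-D3(BJ)/def2-SVP plus 2.8 kcal/mol; the margin is 0.6 kcal/mol, as far as that span reaches from the median; it is the shift's spread that the margin measures: how near either level comes to the true value is another matter.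

Applied to this step, the rule turns -49.8 kcal/mol into -47.0 kcal/mol (plus 2.8 kcal/mol), where B3LYP-D3(BJ)/def2-TZVP gives -47.1 kcal/mol; 0.1 kcal/mol apart, inside the margin.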